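`[H]/N=C\[CH:1]([O:5][CH2:4]C)[NH:6]C`

Let us draw the ring in which the bonds change: C1, O5, C4 and N6, a ring of four reacting atoms at the saddle point. The starting molecule is `[H]/N=C\[CH:1]([O:5][CH2:4]C)[NH:6]C`. In it C1 carries the ethoxy oxygen O5, the methylamino nitrogen N6 and an imine carbon; C4 is the methylene carbon of the ethyl group on O5. The whole step is `[H]/N=C\[CH:1]([O:5][CH2:4]C)[NH:6]C>>[H]/N=C\[CH:1]=[O:5].C[NH:6][CH2:4]C`.

We read the changes off the drawing. C4-N6 forms. C4-O5 breaks, and N6-C1 breaks. C1-O5 rises to a double bond, so C1 ends as the carbonyl carbon of `[H]/N=C\[CH:1]=[O:5]`, and the ethyl group ends on nitrogen in `CCNC`. The imine group beside C1 is drawn the same on both sides of the arrow.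

The saddle point and the minima on both sides of it are optimised at B3LYP-D3(BJ)/def2-SVP; the two further levels we have are single points on those structures. What do we want to know? How high is the barrier of this exchange at the geometry's own level? What does each of the two further levels give for it? What is the reaction energy at each of the three?

Before any energy goes on the board, our convention: energies are given in electronic energy at B3LYP-D3(BJ)/def2-SVP in the gas phase, unless something else is named, and a barrier is counted from the minimum at the reactant end of the path.

For the climb to the saddle point, the barrier in electronic energy above the minimum at the reactant end of the path in the gas phase, always with the saddle point and the minima on both sides as optimised at B3LYP-D3(BJ)/def2-SVP, comes to 69.8 kcal/mol at B3LYP-D3(BJ)/def2-SVP, 71.8 kcal/mol at B3LYP/def2-SVP and 72.6 kcal/mol at ωB97M-V/def2-TZVP.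

Now the two ends of the path. At the geometry's own level we have a reaction energy in electronic energy between the minima at the two ends of the path at B3LYP-D3(BJ)/def2-SVP in the gas phase that comes to 4.3 kcal/mol. Next on the board comes a reaction energy in electronic energy between the minima at the two ends of the path at B3LYP/def2-SVP//B3LYP-D3(BJ)/def2-SVP in the gas phase that comes to 5.2 kcal/mol. The third entry is a reaction energy in electronic energy between the minima at the two ends of the path at ωB97M-V/def2-TZVP//B3LYP-D3(BJ)/def2-SVP in the gas phase that comes to 6.8 kcal/mol.

That leaves the shifts of the barrier, in the same order of levels. Going from B3LYP-D3(BJ)/def2-SVP to B3LYP/def2-SVP//B3LYP-D3(BJ)/def2-SVP, in electronic energy in the gas phase, raises the barrier, counted from the minimum at the reactant end of the path, by 2.0 kcal/mol. Going from B3LYP-D3(BJ)/def2-SVP to ωB97M-V/def2-TZVP//B3LYP-D3(BJ)/def2-SVP, in electronic energy in the gas phase, raises the barrier, counted from the minimum at the reactant end of the path, by 2.9 kcal/mol.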